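Let us put the step on the board and read it slowly: `CC(C)(C)[C:3]1=[C:2](C=O)[C:7](=[O:5])[C:10](=[O:4])[O:6]1>>CC(C)(C)[C:3]([C:2](C=O)=[C:7]=[O:5])=[O:6].[C-:10]#[O+:4]`. On seeing these structures, the forecaster thought of C10 departing with its oxygen O4 in one concerted event that would open the ring at both of its bonds to C10. As drawn, from left to right, this step is a loss of carbon monoxide from a furan-2,3-dione to an alpha-oxoketene.

We go round the drawing once, atom by atom. The reactant on the left is a five-membered ring. Its ring atoms, in order, are O6, C3, C2, C7 and C10. C3 carries the tert-butyl group and is doubly bonded to C2. C2 carries the formyl group. C7 and C10 are neighbouring carbonyl carbons, with O5 on C7 and O4 on C10, and O6 joins C10 back to C3. On the right, C10 and O4 stand alone as carbon monoxide. O6 remains on C3 as a ketone oxygen, and C7 is now the central carbon of a ketene, with O5 at its end. Two bonds break, O6-C10 and C10-C7. O6-C3 rises to a double bond, C7-C2 rises to a double bond, C10-O4 rises to a triple bond, and C2-C3 drops to a single bond.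

Now the forecaster's reasoning on the two breaking bonds. The forecaster reasoned that C7 would slip easily toward the ketene, since it already has its carbonyl oxygen O5. It concluded that C10-C7 should be the bond stretched the more at the saddle point. The forecaster argued that O6-C10 should be held back by the carbon-oxygen double bond developing to C3, and that this bond should stay only moderately elongated. For the height of the climb, the forecaster reasoned that the ring opening should be driven by the release of a stable diatomic fragment. It argued that the formyl group on C2 should ease the barrier somewhat through conjugation with the developing ketene. The forecaster pictured the transition state standing midway along the path.

Two matters stand on the board now: what the saddle point looks like, and how high the climb is. We begin with the character of the path itself. The calculation locates a saddle point with a single imaginary frequency of 182i cm-1, and the path has a single stage.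

Take the carbon-carbon bond of the ring. We start with C10-C7 measuring 1.55 Å at the reactant end of the path. The optimised saddle point has C10-C7 measuring 2.19 Å at the transition state. The forecast of 2.10 Å for C10-C7 was 0.09 Å too short, which counts as a hit.

Now the other side of the departing carbon. Here we start with O6-C10 measuring 1.40 Å at the reactant end of the path. At the saddle point the structure has O6-C10 measuring 2.16 Å at the transition state. The forecast of 1.80 Å for O6-C10 was 0.36 Å too short. The guess that C10-C7 would be stretched the more does not hold: O6-C10 has stretched further from its starting length.

We can also watch the atoms move across the saddle point. Of the stretching of the two breaking bonds in the imaginary mode, C10-C7 makes up 65%.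

That brings us to the energy of the step. Unless something else is named, barriers are counted from the minimum at the reactant end of the path and given in electronic energy, in the gas phase, at ωB97M-V/def2-TZVP//B3LYP-D3(BJ)/def2-SVP. For the climb to this saddle point, the calculation gives a 28.8 kcal/mol barrier in electronic energy above the minimum at the reactant end of the path at ωB97M-V/def2-TZVP//B3LYP-D3(BJ)/def2-SVP in the gas phase. The blind forecast of 32.0 kcal/mol for the barrier in electronic energy above the minimum at the reactant end of the path at ωB97M-V/def2-TZVP//B3LYP-D3(BJ)/def2-SVP in the gas phase was 3.2 kcal/mol too high. The other end of the path comes with a reaction energy of 11.5 kcal/mol in electronic energy between the minima at the two ends of the path at ωB97M-V/def2-TZVP//B3LYP-D3(BJ)/def2-SVP in the gas phase.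

Let us turn from energies to the bonding at the saddle point. Bond orders are Wiberg bond orders in the IAO basis and charges are IAO charges, at B3LYP-D3(BJ)/def2-SVP. We take the two breaking bonds to begin with. The bond order of C10-C7 at the transition state, 0.28, is larger than that of O6-C10, 0.19.

What about the bonds that stay in the chain? Along the carbon backbone we find C7-C2 with a bond order of 1.40 at the transition state and C2-C3 with a bond order of 1.08. On the oxygen side we find O6-C3 with a bond order of 1.71 and C7-O5 with a bond order of 2.03. The departing pair of atoms shows C10-O4 with a bond order of 2.43.

The charges are worth reading in pairs, one end of the climb beside the other. The departing carbon starts with a charge of 0.47 e on C10 at the reactant end of the path and reaches a charge of 0.24 e on C10 at the transition state. The ring oxygen starts with a charge of -0.29 e on O6 at the reactant end of the path and reaches a charge of -0.39 e on O6 at the transition state. The ketene carbon starts with a charge of 0.30 e on C7 at the reactant end of the path and reaches a charge of 0.46 e on C7 at the transition state.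

How far have the two breaking bonds travelled at this point? O6-C10 has made 81% of its change in bond order. C10-C7 has made 69% of its change in bond order. On average the two breaking bonds stand at 75% of their change in bond order, with a synchronicity of 0.92 at the transition state. The blind forecast that the transition state would be central does not hold: the transition state is late.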